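We start from the drawing: `COC(=O)[C:4]1=[CH:7][C@H:3]2C[C@@H](C3CC3)[C@@H:9]1[O:2][C:8]2=O>>COC(=O)[C:4]1=[CH:9][C@H](C2CC2)C[CH:3]=[CH:7]1.O=[C:8]=[O:2]`. As drawn, from left to right, this step is a retro-Diels-Alder loss of carbon dioxide from the bicyclic adduct of a 2-pyrone and an alkene.

On the left stands the bicyclic adduct, whose two bridgehead carbons, C3 and C9, each carry one hydrogen. The methyl ester group sits on the alkene carbon C4, which is bonded directly to C9. Its double-bond partner C7 bears one hydrogen and is bonded to C3. Next to C9 lies the ring carbon that bears the cyclopropyl group, and a methylene carbon links that ring carbon to C3. These atoms make up a six-membered carbon ring. The remaining bridge runs from C9 through the ring oxygen O2 to the carbonyl carbon C8, which is bonded to C3 and carries a doubly bonded oxygen of its own.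

Two bonds are marked for cutting: C3-C8 breaks, and C9-O2 breaks. O2-C8 rises to a double bond, and that bridge leaves as carbon dioxide. In the carbon ring, C7-C4 drops to a single bond, C3-C7 rises to a double bond, and C4-C9 rises to a double bond. The new ring system has two carbon-carbon double bonds side by side, and C3 and C9 are now alkene carbons, each bearing one hydrogen.

Harmonic frequencies, geometries and energies all come from B3LYP-D3(BJ)/def2-SVP, gas phase; both barriers are heights above the reactant at its lowest located minimum; throughout this class one molecule passes through the saddle point. To the electronic barrier is added the change in zero-point energy, the energy that a molecule's vibrations keep even at absolute zero. The electronic barrier of this step, 32.2 kcal/mol, becomes 29.6 kcal/mol with zero-point energy: the correction amounts to -2.6 kcal/mol. A median correction of -2.6 kcal/mol comes from 413 counted steps of the class; the range -2.7 kcal/mol to -2.4 kcal/mol covers four of five; the step told here lies inside that range. The rule to carry over: electronic barrier less 2.6 kcal/mol gives the barrier with zero-point energy, within 0.2 kcal/mol for at least four in five counted steps. Applied here the rule yields 29.6 kcal/mol, the calculation 29.6 kcal/mol; that leaves 0.0 kcal/mol, which is inside the margin.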